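A: The forecaster thought the tertiary ether carbon the place to look. The step is this: `[O:9]([C:1]([CH:2]=[CH2:3])(C)C)[c:4]1[cH:6]n(C2CC2)c(cc1=O)CNCCCNc1ccnc2cc(ccc21)Cl>>N(c1ccnc2cc(ccc21)Cl)CCCNCC1=CC([C:4]([C@@H:6](N1C1CC1)[CH2:3][CH:2]=[C:1](C)C)=[O:9])=O`. The change drawn is a Claisen shift of an allyl aryl ether.

B: What does the drawing itself say?

A: The ring has six atoms, and its nitrogen carries a cyclopropyl group. C1 bears two methyl groups and O9, and C6 stands next to the ring nitrogen. C1-O9 breaks and C3-C6 forms. In the product, O9-C4 becomes a double bond and C4-C6 drops to a single bond. C2-C1 rises to a double bond there, and C3-C2 drops to a single bond.

B: How did the forecaster reason toward a barrier?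

A: It reasoned that the tertiary carbon-oxygen bond would be weak. It expected the allyl fragment to be well stabilised, with cation-like character. The forecaster argued that the oxygen should leave well because the ring could carry the negative charge as an enolate-like unit. It also judged that the pyridone ring would pay less than a benzene ring for giving up its delocalisation.

B: Was there anything on the other side?

A: The forecaster thought that C6 would be only a modest nucleophile. It expected the remote side chain to matter very little. The forecaster concluded that the barrier should lie below that of a plain allyl phenyl ether.

B: And the geometry of the transition state?

A: It reasoned that the same substituents would make that structure dissociative. The forecaster expected C1-O9 to be strongly stretched. It also expected C3-C6 to stay long because the polarised allyl fragment should engage the ring carbon only weakly.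

B: Then on to the calculation. What stands behind its numbers?

A: Behind the geometries and energies stands a neural network potential, OrbMol v2. Barriers start from the minimum at the start of the path, as gas-phase electronic energy. One starting conformer underlies the barrier.

B: What are the energies?

A: The calculation shows a reaction energy of -2.3 kcal/mol from start to end of the path. The step faces a barrier that comes to 30.0 kcal/mol. The blind guess of 29.0 kcal/mol for the barrier turned out 1.0 kcal/mol too low.

B: What about the bonds at the saddle point?

A: GFN2-xTB yielded the bond orders, of Wiberg's kind. On the ring side stand C4-C6 with a bond order of 1.27 in the transition state and O9-C4 with a bond order of 1.47. On the allyl side stand C2-C1 with a bond order of 1.38 and C3-C2 with a bond order of 1.51. The two drawn bonds show C3-C6 with a bond order of 0.32 and C1-O9 with a bond order of 0.28.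

B: Now the bond that breaks, in angströms.

A: The optimised structures have C1-O9 at 1.46 Å in the path's first minimum and a C1-O9 distance of 2.08 Å in the transition structure. The guess of 2.30 Å for C1-O9 came out 0.22 Å too long.

B: And the new bond?

A: The optimised structures give a C3-C6 separation of 1.55 Å at the end of the path and a C3-C6 distance of 2.21 Å at the saddle point. The forecast of 2.50 Å for C3-C6 was 0.29 Å too long. The potential approximates ωB97M-V/def2-TZVPD. The energy of the saddle point was lowered by three tenths of a kcal/mol, to match DFT on steps of this kind.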